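How far does the barrier of this step depend on the level of theory?

Look at the ring of atoms in which the bonds change, and take it from the reaction as drawn: `CC[C:6]#[N+:5][O-:7].C[C:9](C=O)=[CH2:3]>>CC[C:6]1=[N:5][O:7][C@@:9](C)(C=O)[CH2:3]1`. At the saddle point five atoms make up that ring: C6, N5 and O7 from the one molecule, C9 and C3 from the other. As drawn, from left to right, this step is a 1,3-dipolar cycloaddition of a nitrile oxide to an alkene.

Now read the two partners slowly. In `CC[C:6]#[N+:5][O-:7]`, C6 carries the ethyl group and a triple bond to N5, and N5 carries O7, with a positive charge on N5 and a negative charge on O7. In `[CH2:3]=[C:9](C)C=O`, C9 carries a methyl group and the aldehyde group, and a double bond joins it to the methylene end C3. Two bonds form, C6-C3 and O7-C9, and they close the ring of `CC[C:6]1=[N:5][O:7][C@@:9](C)(C=O)[CH2:3]1`. C3-C9 drops to a single bond. C6-N5, drawn triple on the left, is drawn double on the right. The saddle point is s-cis: the non-reacting carbonyl group on C9 has its oxygen on the same side of its bond to C9 as the double bond C3-C9.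

The saddle point and the minima on both sides were optimised at B3LYP-D3(BJ)/def2-SVP in gas phase. Every other level here is a single point on those geometries. That leaves two open questions. What does going to B3LYP/def2-SVP do to the barrier? And what does going to B3LYP-D3(BJ)/6-31G(d) do to it?

One convention comes ahead of the energies: unless something else is named, an energy here is an electronic energy at B3LYP-D3(BJ)/def2-SVP in the gas phase and a barrier is counted from the separated molecules. Take the dispersion term, the piece that separates the two functional labels: at B3LYP-D3(BJ)/def2-SVP, in electronic energy, the D3(BJ) dispersion term lowers the barrier, counted from the separated molecules, by 6.7 kcal/mol. Then the basis set: in electronic energy in the gas phase, the change from B3LYP-D3(BJ)/def2-SVP to B3LYP-D3(BJ)/6-31G(d)//B3LYP-D3(BJ)/def2-SVP moves the barrier, counted from the separated molecules, by 0.9 kcal/mol: the two values count as about the same.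

Written out level by level, the barrier in electronic energy above the separated molecules in the gas phase, always with the saddle point and the minima on both sides as optimised at B3LYP-D3(BJ)/def2-SVP, comes to 6.6 kcal/mol at B3LYP-D3(BJ)/def2-SVP, 13.3 kcal/mol at B3LYP/def2-SVP and 5.7 kcal/mol at B3LYP-D3(BJ)/6-31G(d).

The two sides of the reaction have their own energy difference, and it can be taken through the same levels. From the geometry's own level comes a -39.9 kcal/mol reaction energy between the separate, relaxed molecules of the two sides, in electronic energy at B3LYP-D3(BJ)/def2-SVP in the gas phase. Next stands a -33.7 kcal/mol reaction energy between the separate, relaxed molecules of the two sides, in electronic energy at B3LYP/def2-SVP//B3LYP-D3(BJ)/def2-SVP in the gas phase. The remaining entry is a -43.0 kcal/mol reaction energy between the separate, relaxed molecules of the two sides, in electronic energy at B3LYP-D3(BJ)/6-31G(d)//B3LYP-D3(BJ)/def2-SVP in the gas phase.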